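Take the reaction `C[S@:2](=O)[O:3][CH2:7][C:8](Cl)=[CH2:6]>>C[S@@:2](=O)([CH2:6][C:8](Cl)=[CH2:7])=[O:3]` and look at which groups sit at its reacting atoms: a chlorine on C8, and a methyl group and an oxo oxygen on S2. As drawn, from left to right, this step is a [2,3] rearrangement of an allyl sulfinate to an allyl sulfone. What is the molecule on the left? It is a sulfinate: S2 is joined to O3, O3 is joined to the methylene carbon C7, and C7 is bonded to C8, which has a double bond to the methylene end C6. And the molecule on the right? It is a sulfone: S2 carries two oxo oxygens, one of them O3, along with the methyl group and C6, and C6 is bonded to C8, which has a double bond to C7. Which bonds are new, and which are gone? The C6-S2 bond forms and the C7-O3 bond breaks. C6-C8 drops to a single bond, while C8-C7 and O3-S2 each rise to a double bond. By reaction energy is meant the difference between the reactant and the product, each at its lowest located minimum; the energies are electronic, in the gas phase; only the level of the energy changes: the geometries are those of B3LYP-D3(BJ)/def2-SVP. The reaction energy of this step is 4.0 kcal/mol at B3LYP-D3(BJ)/def2-SVP, -10.9 kcal/mol at B3LYP-D3(BJ)/def2-TZVP; the shift is -14.9 kcal/mol; the two levels give the reaction energy opposite signs. In this class, with 97 steps counted, the median shift is -14.5 kcal/mol and eight of ten fall between -15.4 kcal/mol and -13.2 kcal/mol; among those counted, this step lies inside that span. As to a further step of the class, take 14.5 kcal/mol off the value at B3LYP-D3(BJ)/def2-SVP, and the result estimates its reaction energy at B3LYP-D3(BJ)/def2-TZVP, usually to within 1.3 kcal/mol (how far the span above reaches from its median); it is the shift's spread that the margin measures: how near either level comes to the true value is another matter. For this step the rule yields 4.0 kcal/mol less 14.5 kcal/mol, that is -10.5 kcal/mol; the calculation at B3LYP-D3(BJ)/def2-TZVP has -10.9 kcal/mol; the difference, 0.4 kcal/mol, is inside the margin.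

How often such an estimate holds was counted on some computed cases of the class; for further cases it may hold less often.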